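Which groups sit on the reacting atoms of `CC(=O)[N-:8][N+:3](C)=[CH2:4].CO/[CH:9]=[CH:6]/C>>CO[C@@H:9]1[CH2:4][N:3](C)[N:8](C(C)=O)[C@H:6]1C`? On the left stand two molecules. In the azomethine imine, N8 carries an acetyl group and the formal negative charge, and the neighbouring N3 carries a methyl group and the formal positive charge, so the molecule is neutral overall. C4, double-bonded to N3, is a methylene end. In the alkene, C9 bears a methoxy group and C6 a methyl group, and these two groups stand trans across the C9-C6 double bond.

The step drawn here, read from left to right, is a 1,3-dipolar cycloaddition of an azomethine imine to an alkene.

Which atoms does each partner bring to the new ring? The azomethine imine brings the chain N8, N3 and C4; the alkene brings C9 and C6.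

Which bonds are new on the product side? C4-C9 forms, joining the methylene end to the methoxy-bearing carbon. N8-C6 forms, joining the acetyl-bearing nitrogen to the methyl-bearing carbon.

What becomes of the two double bonds? C4-N3 drops to a single bond. C9-C6 drops to a single bond.

What stands on the right? The one molecule there is `CO[C@@H:9]1[CH2:4][N:3](C)[N:8](C(C)=O)[C@H:6]1C`, a five-membered ring with two adjacent nitrogens. It has no formal charges, and C9 and C6 are drawn as stereocentres.

The geometries come from B3LYP-D3(BJ)/def2-SVP and stay the same at both levels; all energies are electronic energies in the gas phase; reaction energies are differences between the separate, relaxed molecules of the two sides.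

The reaction energy of this step is -43.8 kcal/mol at B3LYP-D3(BJ)/def2-SVP, -35.6 kcal/mol at B3LYP-D3(BJ)/def2-TZVP: a shift of +8.2 kcal/mol.

For this class (238 counted steps), shifts run from +8.0 kcal/mol to +10.1 kcal/mol in eight cases of ten, with a median of +8.8 kcal/mol; this step is among those counted and lies inside that span.

For a further step of this class, add 8.8 kcal/mol to its reaction energy at B3LYP-D3(BJ)/def2-SVP to estimate the one at B3LYP-D3(BJ)/def2-TZVP, usually to within 1.3 kcal/mol, that span's farthest reach from its median; such a margin covers the move from one level to the other and says nothing of the error left at the second.

Worked on this step, -43.8 kcal/mol plus 8.8 kcal/mol makes -35.0 kcal/mol, where B3LYP-D3(BJ)/def2-TZVP gives -35.6 kcal/mol, a gap of 0.6 kcal/mol, inside the margin.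

How often such an estimate holds was counted on some computed cases of the class; for further cases it may hold less often.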